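`N#CC[C:6]#[N+:1][S-:3].CS[CH:7]=[CH2:9]>>CS[C@H:7]1[C:6](CC#N)=[N:1][S:3][CH2:9]1`

`Fc1ccccc1[C:6]#[N+:1][S-:3].CS[CH:7]=[CH2:9]>>CS[C@@H:7]1[C:6](c2ccccc2F)=[N:1][S:3][CH2:9]1`

Taken from left to right as drawn, the one reaction is a 1,3-dipolar cycloaddition of a nitrile sulfide to an alkene and so is the other.

The cyanomethyl member and the 2-fluorophenyl member share the same alkene, with C7 carrying the methylthio group and C9 as the methylene end, and both have the nitrile sulfide chain C6, N1, S3. The left-hand side of the cyanomethyl member holds two molecules: the alkene and a nitrile sulfide bearing a cyanomethyl group. The left-hand side of the 2-fluorophenyl member holds the alkene and a nitrile sulfide bearing a 2-fluorophenyl group. The right-hand side of each reaction is one molecule with a five-membered ring. For both reactions, the right-hand side has two bonds that the left-hand side lacks, C6-C7 and S3-C9. C7-C9, a double bond on the left, drops to a single bond. C6-N1, drawn triple on the left, is drawn double on the right. No link between two atoms is gone. The formal charges drawn on N1 and S3 on the left are absent on the right. The one group that is changed is the group on C6: cyanomethyl in one member, 2-fluorophenyl in the other. On both sides of each reaction it stands directly on C6, one of the atoms whose bonds change.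

Which member has the lower, that is the more negative, reaction energy is said only for differences above 1.0 kcal/mol; the reaction energies compared are electronic ones, for the gas phase; for both members the reaction energy is taken between the separate, relaxed molecules of the two sides, right-hand side less left-hand side; structures are not part of the comparison: reactants and products are those optimised at B3LYP-D3(BJ)/def2-SVP for both levels. The cyanomethyl member has a reaction energy of -41.5 kcal/mol at B3LYP/def2-SVP, the 2-fluorophenyl member one of -33.5 kcal/mol: the cyanomethyl member is lower in reaction energy by 8.0 kcal/mol. At B3LYP-D3(BJ)/def2-SVP, -51.6 kcal/mol is computed as the reaction energy of the cyanomethyl member, -44.6 kcal/mol as that of the 2-fluorophenyl member; the two differ by 7.0 kcal/mol, with the cyanomethyl member the lower. The difference, the 2-fluorophenyl member's reaction energy less the cyanomethyl member's, is what a formal exchange would cost or give: the 2-fluorophenyl member's reaction forwards together with the cyanomethyl member's backwards. From B3LYP/def2-SVP to B3LYP-D3(BJ)/def2-SVP, -10.1 kcal/mol is the shift of the cyanomethyl member's reaction energy and -11.1 kcal/mol that of the 2-fluorophenyl member's; with its sign, the difference is +8.0 kcal/mol before and +7.0 kcal/mol after the change, 1.0 kcal/mol apart. The count for this class covers 1,131 pairs built from 621 reactions: by size, reaction energies shift by 10.1 kcal/mol in the median and differences change by 0.9 kcal/mol; eight in ten differences change by no more than 1.9 kcal/mol; a lower member is named at B3LYP/def2-SVP in 879 pairs; at B3LYP-D3(BJ)/def2-SVP that member stays lower in 792, gives way in 6, and the call is too close in 81; that count includes this pair. In the case of one more pair from this class, estimate the difference at B3LYP-D3(BJ)/def2-SVP by the one at B3LYP/def2-SVP; eight times out of ten the two lie within 1.9 kcal/mol; of the 879 ranked pairs the ranking survives in 792; single reaction energies are shifted at least twice as much, 10.1 kcal/mol against 0.9 kcal/mol in the median; what is measured is the change of level, not the error of either level. This pair's own difference changes by 1.0 kcal/mol between the two settings, within the rule's 1.9 kcal/mol; the cyanomethyl member stays the lower member, at B3LYP/def2-SVP and at B3LYP-D3(BJ)/def2-SVP.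

How often such an estimate holds was counted on some computed cases of the class; for further cases it may hold less often.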